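How high is the barrier for the one step we have on the board? Let us write it out in full: `O1[C@@H](Oc2c(C)c3oc(=O)c(NC(=O)c4cc(O)c(O)c(c4)CC=C(C)C)c(O)c3cc2)[C@@H]([C@H:4](O)[C@@H:7]([O:9][C:8](=[O:1])C)C1(C)C)O>>C[C:8]([OH:1])=[O:9].c1cc(c(c2oc(c(c(O)c21)NC(c1cc(c(c(CC=C(C)C)c1)O)O)=O)=O)C)O[C@@H]1OC([CH:7]=[C:4]([C@H]1O)O)(C)C`. This is a loss of acetic acid from an acetate.

Let us take our time over the drawing. One bond forms, O1-H4, and two bonds break, O9-C7 and C4-H4. The acetate group is bonded to C7 through O9; C8 is its carbonyl carbon and O1 its carbonyl oxygen. Next to C7 stands C4, which carries a hydroxyl group and H4. C7 is also bonded to a ring carbon bearing two methyl groups. The ring in question has six members, one of them an oxygen. On the product side, the former H4 sits on O1 in acetic acid, C8-O1 becomes single, C8-O9 turns into a double bond, and C7-C4 becomes a double bond. So we have one oxygen of the acetate group taking a hydrogen from the neighbouring ring carbon, and the other oxygen parting from its own ring carbon.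

What do we want to know about the saddle point? How long is O9-C7 there, and where does H4 sit between C4 and O1? What has become of the two carbon-oxygen bonds of the acetate group, and of C7-C4?

For reference, we note O9-C7 of length 1.44 Å at the path's start and a C4-H4 distance of 1.09 Å at the path's start. Acetic acid has O1-H4 measuring 0.97 Å at the path's end. The saddle point has lengths of 1.28 Å for O1-H4 and 1.96 Å for O9-C7 and 1.33 Å for C4-H4 in the transition state.

We add a second measure: GFN2-xTB yielded the Wiberg bond orders. The three bonds drawn as forming and breaking show an O1-H4 bond order of 0.38 in the transition structure, a C4-H4 bond order of 0.43 and an O9-C7 bond order of 0.36. The two carbon-oxygen bonds of the acetate group show a C8-O1 bond order of 1.42 and a C8-O9 bond order of 1.47. The ring bond between the two carbons shows a C7-C4 bond order of 1.32.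

The origin of geometries and energies is OrbMol v2, which is a neural network potential. The potential mimics ωB97M-V with def2-TZVPD. Every electronic energy carries a correction from a small network trained on like steps at the potential's target DFT level. As for the height of the step, gas-phase free energy (298 K, 1 atm, low modes after Grimme) is meant, measured from the minimum on the reactant side. The calculation gives an activation barrier of 42.0 kcal/mol. And where do the products lie? Computed for the whole step, we get a reaction energy that comes to -7.4 kcal/mol from one end of the path to the other, where the products lie together as one complex. One initial conformer lies behind the barrier. The correction enters the electronic energy only, and the thermal terms are the potential's own.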